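`C[SiH:9](C)[O:1]/[CH:5]=[CH:3]\[CH:4]=[N:7]\c1ccccc1>>C[SiH:9](C)[N:7](c1ccccc1)/[CH:4]=[CH:3]\[CH:5]=[O:1]`

`COC(OC)/[N:7]=[CH:4]/[CH:3]=[CH:5]\[O:1][SiH:9](C)C>>COC(OC)[N:7](/[CH:4]=[CH:3]\[CH:5]=[O:1])[SiH:9](C)C`

Read from left to right, both reactions drawn here are of one class: each is a 1,5-shift of a silyl group from oxygen to nitrogen.

What stays the same in both reactions is the chain of five reacting atoms, O1, C5, C3, C4 and N7, and the dimethylsilyl group that it carries. In each reactant, Si9 of that group is bonded to O1, and O1 is bonded to C5. A carbon-carbon double bond joins C5 to C3, a single bond joins C3 to C4, and C4 is double-bonded to N7. In each reaction, N7-Si9 forms and O1-Si9 breaks. Along the chain, C5-O1 rises to a double bond and C3-C5 drops to a single bond. C4-C3 rises to a double bond and N7-C4 drops to a single bond. One group differs, and it stands directly on N7, an atom that gains a bond. The phenyl member has a benzene ring there, attached through one ring carbon. The dimethoxymethyl member has a carbon there that bears two methoxy groups and one hydrogen. Each product is an aldehyde with its carbonyl at C5. At the other end of its chain, N7 bears the silyl group, the group particular to that member, and C4.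

Electronic energy and the level B3LYP-D3(BJ)/def2-SVP apply to every barrier here; two barriers that lie 1.0 kcal/mol or less apart count as too close to call; the two barriers have the same kind of zero: the reactant at its lowest located minimum; each structure is the one optimised in the gas phase, with the solvent model added by a single-point calculation.

The barriers in the gas phase are 7.0 kcal/mol for the phenyl member and 4.6 kcal/mol for the dimethoxymethyl member; between the two lies a gap of 2.4 kcal/mol, the dimethoxymethyl member being the lower.

The phenyl member's barrier stands at 6.6 kcal/mol and the dimethoxymethyl member's at 4.3 kcal/mol in a conductor-like polarizable continuum model of toluene, a gap of 2.3 kcal/mol with the dimethoxymethyl member as the lower.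

Going from the gas phase to the conductor-like model of toluene, the barrier of the phenyl member moves by -0.4 kcal/mol, that of the dimethoxymethyl member by -0.3 kcal/mol; the gap between the two, counted as the dimethoxymethyl member's barrier less the phenyl member's, changes from -2.4 kcal/mol to -2.3 kcal/mol, by 0.1 kcal/mol.

Across 64 counted pairs of 57 reactions in this class, barriers move by 0.6 kcal/mol in the median, gaps by 0.8 kcal/mol, each taken without its sign; in eight of ten pairs the gap moves by 1.3 kcal/mol at most; taken over the 38 pairs whose gap is called in the gas phase: the same order in the conductor-like model of toluene in 32, the other order in none, too close to call in 6; this pair is one of those counted.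

Should a further pair of this class come up, what the gap is in the gas phase serves as the estimate in the conductor-like model of toluene, and eight of ten stay within 1.3 kcal/mol of that; a barrier by itself moves by 0.6 kcal/mol in the median, no further than a gap (0.8 kcal/mol); how true the continuum model is lies outside these numbers.

This pair's own move of the gap, 0.1 kcal/mol, lies within the 1.3 kcal/mol that covers eight cases of ten; the pair's order holds: the dimethoxymethyl member has the lower barrier in the gas phase and in the conductor-like model of toluene.

How often such an estimate holds was counted on some computed cases of the class; for further cases it may hold less often.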